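`C[CH:2]([C:3](N)=O)[CH2:9][NH:4][CH:1]=[CH2:6]`

C2 bears a methyl group and the carboxamide carbon C3, and it is also joined to the methylene carbon C9. C9 is bonded to N4, and N4 carries a vinyl group made of C1 and the terminal carbon C6. The reaction as drawn is `C[CH:2]([C:3](N)=O)[CH2:9][NH:4][CH:1]=[CH2:6]>>C[CH:2]=[CH2:9].[H]/[N:4]=[CH:1]\[CH2:6][C:3](N)=O`. C3-C6 forms, while C2-C3 and C9-N4 break. C2-C9 rises to a double bond, N4-C1 rises to a double bond, and C1-C6 drops to a single bond. At the transition state the reacting atoms form a ring of six atoms.

The forecaster reasoned that a carbon migrating through such a ring would be far harder to move than a hydrogen. The forecaster expected a hard climb because the migrating group is carbon and a carbon-nitrogen bond must be cleaved. The forecaster thought that the carbonyl would make C3 electrophilic and that N4 would push electron density onto C6. The forecaster pictured the C3-C6 contact as a nucleophilic attack of C6 on a carbonyl carbon. It argued that C9-N4 could break only once N4 had gained iminium-like character. The forecaster expected C3-C6 to begin forming and C2-C3 to begin loosening before C9-N4 had moved much. The forecaster concluded that C9-N4 cleavage would lag and that the path would run in two stages. The forecaster judged that the transition state would be central.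

On what terms are the heights counted? Barriers are counted from the minimum at the reactant end of the path; unless something else is named they are given in electronic energy, in the gas phase, at B3LYP-D3(BJ)/def2-SVP. And how is the state of a bond to be gauged? By bond order is meant the Wiberg bond order in the IAO basis.

Where do C3-C6, C2-C3 and C9-N4 stand on the way up? 49% into the stretch of the path in which the bonds change, the electronic energy at B3LYP-D3(BJ)/def2-SVP in the gas phase stands at 79.1 kcal/mol above the minimum at the reactant end of the path; C3-C6 is 1.81 Å long (bond order 0.56), C2-C3 is 2.15 Å long (0.47), C9-N4 is 1.64 Å long (0.77).

Where does the transition state lie? The transition state comes at 55% of the stretch of the path in which the bonds change. The blind forecast that the transition state would be central holds: judged by how far the bond changes have come, the transition state is central.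

How high is that saddle point? The calculation gives an 80.4 kcal/mol barrier in electronic energy above the minimum at the reactant end of the path at B3LYP-D3(BJ)/def2-SVP in the gas phase. Beside it stands an 86.3 kcal/mol barrier in electronic energy above the minimum at the reactant end of the path at ωB97M-V/def2-TZVP//B3LYP-D3(BJ)/def2-SVP in the gas phase. The blind forecast of 52.0 kcal/mol for the barrier in electronic energy above the minimum at the reactant end of the path at B3LYP-D3(BJ)/def2-SVP in the gas phase came out 28.4 kcal/mol too low.

Do the three sigma bonds change together or one after the other? C3-C6 is half changed at 43% of the stretch of the path in which the bonds change, C2-C3 is half changed at 49% of that stretch, and C9-N4 is half changed at 66% of that stretch. As for the sequence, the blind forecast that C3-C6 would change before C9-N4 along the path holds: along the path C3-C6 changes before C9-N4. The forecast that the path would run in two stages does not hold: the path runs in one stage.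

And what is left of C2-C3 and C9-N4 past the saddle point? 100% into the stretch of the path in which the bonds change, the electronic energy at B3LYP-D3(BJ)/def2-SVP in the gas phase stands at 45.8 kcal/mol above the minimum at the reactant end of the path; C3-C6 is 1.55 Å long (bond order 0.92), C2-C3 is 2.64 Å long (0.03), C9-N4 is 2.21 Å long (0.10).

At 100% of that stretch the path is not yet at its end: the energy there lies 26.9 kcal/mol above the minimum at the product end of the path. The calculation finds a reaction energy in electronic energy between the minima at the two ends of the path at B3LYP-D3(BJ)/def2-SVP in the gas phase that comes to 18.9 kcal/mol.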